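`[Pd+:5](<-[OH:4][B-:3]1(OCCO1)[c:2]1ccc(cc1)F)([c:6]1c(cc(N2C[C@@H]3[C@@H](NC3)C2)cn1)C)<-[P:1](C1CCCCC1)(C1CCCCC1)C1CCCCC1`

A: Two aryl groups meet in this complex: a para-fluorophenyl ring sits on B3 through C2, and a methyl-bearing pyridine ring sits on Pd5 through C6.

B: Here is the whole step: `[Pd+:5](<-[OH:4][B-:3]1(OCCO1)[c:2]1ccc(cc1)F)([c:6]1c(cc(N2C[C@@H]3[C@@H](NC3)C2)cn1)C)<-[P:1](C1CCCCC1)(C1CCCCC1)C1CCCCC1>>[Pd:5](<-[OH:4][B:3]1OCCO1)(<-[P:1](C1CCCCC1)(C1CCCCC1)C1CCCCC1)([c:2]1ccc(cc1)F)[c:6]1c(C)cc(N2C[C@@H]3[C@@H](NC3)C2)cn1`. The step is the transmetalation of an aryl boronate to palladium.

A: Where do the shapes and energies come from?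

B: The neural network potential OrbMol v2 provided the geometries and energies.

A: Which group moves, and which stays?

B: The fluorophenyl group travels, and the pyridyl group stays on Pd5. The bond Pd5-C2 is completed, and C2-B3 is lost.

A: What else sits on the metal?

B: The phosphine is tricyclohexylphosphine, bound through P1. The hydroxy oxygen O4 gives its electrons to Pd5 and ties the metal to B3.

A: And on boron?

B: At the start B3 has four neighbours: C2, O4 and the two oxygens of a ring closed by an ethylene bridge. At the end it keeps those three oxygens. The drawing puts a positive charge on Pd5 and a negative charge on B3, and both are neutral at the end.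

A: Does C2 touch the metal before the step?

B: The drawing leaves it out, but C2 bridges B3 and Pd5 from the start.

A: What lies across from what at the metal?

B: Around Pd5, C2 faces P1 and O4 faces C6 at the transition state.

A: How do the two bonds at the moving carbon behave?

B: Pd5-C2 is 2.37 Å before the step, 2.15 Å in the transition structure and 2.04 Å after the step. C2-B3 passes from 1.64 Å before the step to 2.02 Å at the transition state.

A: And the other bonds at Pd5?

B: Pd5-C6 is 1.97 Å at all three points. Before the step Pd5-P1 is 2.27 Å, at the saddle point 2.33 Å, after the step 2.40 Å. Before the step Pd5-O4 is 2.15 Å, at the saddle point 2.20 Å.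

A: What happens to the angle that holds C2 and O4 at the metal?

B: Before the step the angle C2-Pd5-O4 is 68°, at the transition state 78°, after the step 87°.

A: How does the shape at boron change?

B: Before the step the sum of the three oxygen-boron-oxygen angles at B3 is 325°, at the transition state 342°, after the step 360°.

A: What level stands behind these numbers?

B: The potential was trained to match ωB97M-V in def2-TZVPD.

A: And what does the passage cost?

B: Numbers mean gas-phase electronic energy, measured from the first minimum, if nothing else is said. The step takes a climb of 12.8 kcal/mol in electronic energy to the saddle point and carries a free energy barrier of 12.1 kcal/mol at 298 K (low modes treated after Grimme). The path was followed from a single initial conformer.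

A: Where does the end lie against the start?

B: The end lies at 0.8 kcal/mol in electronic energy against the start, which counts as level. In free energy at 298 K, the end minus the start is -0.4 kcal/mol.

A: How much of the coupling does this cover?

B: Only this step of the coupling was computed, starting from the bound boronate.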